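Notes to self on `CC(C)(C)O/[CH:1]=[CH:8]/[O:7][CH2:9]/[CH:2]=[CH:4]/C>>CC(C)(C)O[C@H:1]([C@H:4](C)[CH:2]=[CH2:9])[CH:8]=[O:7]`. Start with what the drawing shows. C1 and C8 are the two carbons of an enol ether double bond. C1 carries the tert-butoxy group, and C8 carries O7. O7 is tied to the methylene C9, which is joined to C2, and C2 is doubly bonded to C4. C4 bears a methyl group. The chain of reacting atoms therefore runs C1, C8, O7, C9, C2, C4, with an oxygen substituent at one end and a methyl at the other.

Going to the product `[CH2:9]=[CH:2][C@@H:4](C)[C@H:1]([CH:8]=[O:7])OC(C)(C)C`, the C1-C4 bond forms and the O7-C9 bond breaks. C8-O7 rises to a double bond, which gives the aldehyde. C9-C2 rises to a double bond, which gives the terminal vinyl group. C1-C8 drops to a single bond, and C2-C4 drops to a single bond. C1 and C4 both end up as stereocentres next to each other, one with the tert-butoxy group and one with the methyl.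

At the saddle point the reacting atoms form a ring of six atoms, and the optimised shape is a boat. The geometries of the saddle point and of the minima on both sides were found at B3LYP-D3(BJ)/def2-SVP; every other level is a single point on those structures.

What I want to keep for later: how high is the barrier at the geometry's own level, and what does each of the other levels make of it? What comes out for the reaction energy at each level?

Convention before anything else: energies are given in electronic energy at B3LYP-D3(BJ)/def2-SVP in the gas phase, unless something else is named, and a barrier is counted from the reactant at its lowest located minimum.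

For the barriers, with the saddle point and the minima on both sides kept as optimised at B3LYP-D3(BJ)/def2-SVP, the barrier in electronic energy above the reactant at its lowest located minimum in the gas phase comes to 24.3 kcal/mol at B3LYP-D3(BJ)/def2-SVP, 27.9 kcal/mol at B3LYP/6-31G(d) and 32.7 kcal/mol at ωB97M-V/def2-TZVP.

Now the reaction energies. The geometry's own level yields a reaction energy of -15.3 kcal/mol in electronic energy between the separate, relaxed molecules of the two sides at B3LYP-D3(BJ)/def2-SVP in the gas phase. Next in line is a reaction energy of -12.2 kcal/mol in electronic energy between the separate, relaxed molecules of the two sides at B3LYP/6-31G(d)//B3LYP-D3(BJ)/def2-SVP in the gas phase. The third entry is a reaction energy of -17.9 kcal/mol in electronic energy between the separate, relaxed molecules of the two sides at ωB97M-V/def2-TZVP//B3LYP-D3(BJ)/def2-SVP in the gas phase.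

Finally the shifts in the barrier, levels in the same sequence. Set against B3LYP-D3(BJ)/def2-SVP, B3LYP/6-31G(d)//B3LYP-D3(BJ)/def2-SVP raises the barrier, counted from the reactant at its lowest located minimum, by 3.6 kcal/mol, both in electronic energy in the gas phase. Set against B3LYP-D3(BJ)/def2-SVP, ωB97M-V/def2-TZVP//B3LYP-D3(BJ)/def2-SVP raises the barrier, counted from the reactant at its lowest located minimum, by 8.4 kcal/mol, both in electronic energy in the gas phase.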